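Take the groups as drawn: in `CC/[N:2]=[C:7](\COC(C)=O)[N:8](C)[C:6](C)=O>>CC[N:2](/[C:7](COC(C)=O)=[N:8]/C)[C:6](C)=O`, an ethyl group sits on N2, a methyl group and an acetyl group sit on N8, and an acetoxymethyl arm sits on C7, the carbon between the two nitrogens. The step drawn here, read from left to right, is a 1,3-shift of an acyl group between the two nitrogens of an amidine.

In the reactant, N2 carries its ethyl group and is joined to C7 by a double bond. N8 has three single bonds: to its methyl group, to C7 and to the acetyl carbon C6. C6 bears a methyl group and a doubly bonded oxygen, and its third bond goes to N8, which makes that end of the molecule an amide. The arm on C7 is a methylene carbon joined through oxygen to a second acetyl group, forming an ester. The molecule therefore holds two carbonyl groups, and the step changes a bond at only one of them, the one at C6.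

One bond breaks and one forms: C6-N8 breaks, and C6-N2 forms. In the same step, N8-C7 rises to a double bond and C7-N2 drops to a single bond. In the product, N2 bears the acetyl group beside its ethyl group, and N8 bears its methyl group and the new double bond to C7. N2 and N8 carry different alkyl groups, so reactant and product are two different compounds, isomers made of the same atoms.

On geometries from B3LYP-D3(BJ)/def2-SVP throughout: electronic energies in the gas phase, with barriers from the reactant at its lowest located minimum. 30.4 kcal/mol at B3LYP/def2-SVP, 31.4 kcal/mol at B3LYP-D3(BJ)/def2-SVP: this step's barrier moves by +1.0 kcal/mol between the two. The 30 steps of its class computed alike show +0.1 kcal/mol in the median for that change, eight of ten between -0.8 kcal/mol and +0.7 kcal/mol: this step lies over the upper end of that span. Between B3LYP/def2-SVP and B3LYP-D3(BJ)/def2-SVP the class's median move is small, +0.1 kcal/mol: on a next step of this class computed alike it is the allowance that counts: 0.9 kcal/mol around the barrier at B3LYP/def2-SVP with the median added, as in eight of ten or more of these steps. For this step too the sum came within the allowance: 30.5 kcal/mol, 0.9 kcal/mol from its barrier at B3LYP-D3(BJ)/def2-SVP.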